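Which groups sit on the reacting atoms of `COC(=O)[c:6]1[n:7][n:2][n:3](C(C)(C)C)[n:5]1>>COC(=O)[C:6]#[N+:5][N-:3]C(C)(C)C.[N:7]#[N:2]`? On the left, C6 carries a methyl ester group, attached through its carbonyl carbon, and N3 carries a tert-butyl group. As drawn, from left to right, this step is a loss of dinitrogen from a 2-substituted tetrazole to a nitrile imine.

Now count the ring with me. You have five atoms in it, C6, N7, N2, N3 and N5: one carbon and four nitrogens. Which bonds have to go? You can read two straight from the drawing: C6-N7 breaks and N3-N2 breaks. With both gone, N7 and N2 make up a separate molecule, `N#N`, and you see a triple bond between them. What remains for you to read? Take the other product, `COC(=O)[C:6]#[N+:5][N-:3]C(C)(C)C`, which is an open chain. Walk along it from C6 to N5 to N3. Between C6 and N5 you find a triple bond. N5 bears a positive formal charge, N3 bears a negative one, and the two charges cancel, leaving a neutral molecule.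

The structures are the gas-phase ones throughout, and a solvent model is laid on them in single-point calculations; barriers are heights above the reactant at its lowest located minimum; one level serves throughout, B3LYP-D3(BJ)/def2-SVP, and the energies are electronic. This step has a barrier of 40.6 kcal/mol in the gas phase and one of 43.0 kcal/mol in a conductor-like polarizable continuum model of toluene: the change of medium shifts the barrier by +2.4 kcal/mol. Across the 274 steps counted in this class, eight of ten shifts lie from +0.6 kcal/mol to +2.0 kcal/mol, around a median of +1.7 kcal/mol; this step is one of the counted; it lies above that span. If a further step of this class is in question, the barrier in the conductor-like model of toluene is estimated as the one in the gas phase plus 1.7 kcal/mol; the margin that goes with the estimate is 1.1 kcal/mol (so far does the span reach from its median); what the margin covers is the shift's spread among the counted steps, not a model's error; at 1.1 kcal/mol the margin is over half of the median's 1.7 kcal/mol: the rule says which way the barrier shifts rather than how far. On the present step 40.6 kcal/mol plus 1.7 kcal/mol comes out at 42.3 kcal/mol, and the calculation in the conductor-like model of toluene has 43.0 kcal/mol; the two lie 0.7 kcal/mol apart, inside the margin; had nothing been added, 2.4 kcal/mol would lie between the two; a step past the span's end nearer the median may still be inside the margin, which goes by the longer side.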